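In `C/[CH:3]=[N:2]\[CH2:7][C:5](=O)O>>C/[CH:3]=[N+:2](/[C:5](=O)O)[CH2-:7]`, how far does the barrier move between two kinds of calculation, does this step go with its class, and what do I allow for on a next step?

The bond to make is C5-N2, and the bond to break is C7-C5. A carbon-nitrogen bond forms and a carbon-carbon bond breaks: this pattern the step shares with the other members of its class, steps that start from one molecule, all from two public data sets, all recomputed alike. Membership goes by the changing bonds and by which of them share an atom, not by what else the molecule bears; the largest member has 10 non-hydrogen atoms.

Start with the reactant, an imine, which carries no formal charge as drawn. C3 bears a methyl group and one hydrogen and is doubly bonded to N2, and the drawing places that methyl group on the same side of the C3-N2 double bond as C7. N2 has no hydrogen and holds C7 by a single bond. C7 is a methylene carbon that links N2 to C5, the carbon of a carboxylic acid group, with one doubly bonded oxygen and one hydroxyl oxygen on it. C5 is the atom shared by the two bonds that are made and broken. In the product, the carboxylic acid group stands on N2 through the new C5-N2 bond. N2 now bears three carbons, C3, C5 and C7, and a formal positive charge. C7 has lost its bond to C5 and keeps two hydrogens and a formal negative charge.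

Geometries from B3LYP-D3(BJ)/def2-SVP; on them electronic energies in the gas phase, barriers from the minimum at the reactant end of the path. +4.2 kcal/mol: by so much this step's barrier moves from B3LYP-D3(BJ)/def2-SVP, 58.0 kcal/mol, to ωB97M-V/def2-TZVP, 62.2 kcal/mol. Among the 297 steps of its class computed alike the median move is -1.9 kcal/mol; between -5.2 kcal/mol and +5.7 kcal/mol lie eight of ten: this step lies inside that span. The class's median move, -1.9 kcal/mol, is smaller than the allowance, so it is the allowance that counts; take the barrier at B3LYP-D3(BJ)/def2-SVP of a next step computed alike and add the median of its class; the barrier at ωB97M-V/def2-TZVP should lie within 7.6 kcal/mol of that: in the class itself that held for eight of ten or more of the steps. If nothing is added, this step's barrier at B3LYP-D3(BJ)/def2-SVP is 4.2 kcal/mol off the one at ωB97M-V/def2-TZVP; the sum with the median, 56.1 kcal/mol, is 6.1 kcal/mol off, within the allowance; for this one step adding the median widens the miss. This step is itself among the 297 steps counted.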